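Reactant end first, nothing joined yet: two separate molecules, `c1ccc([C:8]#[N+:9][CH2-:1])cc1` and `CS[C:2]#[CH:6]`. In the nitrile ylide, a phenyl ring is bonded to C8, C8 has a triple bond to N9, and N9 is bonded to the methylene end C1. Formal charges as drawn: plus on N9, minus on C1. In the alkyne, C2 carries the methylthio group and a triple bond to C6, and C6 carries the one hydrogen. Whole step as drawn, for reference: `c1ccc([C:8]#[N+:9][CH2-:1])cc1.CS[C:2]#[CH:6]>>CS[C:2]1=[CH:6][C:8](c2ccccc2)=[N:9][CH2:1]1`.

The step drawn here, read from left to right, is a 1,3-dipolar cycloaddition of a nitrile ylide to an alkyne.

Read the drawing atom by atom. Two bonds form: C8-C6 and C1-C2. No bond is drawn as breaking in this step. The phenyl ring stays on C8, the methylthio group stays on C2, C6 keeps its hydrogen, and C1 keeps both of its hydrogens. C2 and C6 go from a triple bond in the alkyne to a double bond in `CS[C:2]1=[CH:6][C:8](c2ccccc2)=[N:9][CH2:1]1`, and C8 and N9 likewise end up joined by a double bond. The new ring of that molecule is five-membered. Going round it: C1, C2, C6, C8, N9. No formal charge is left on N9 or C1 on the other side of the arrow.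

Numbers from here on need their conventions. The setting, unless another is named: electronic energy, B3LYP-D3(BJ)/def2-SVP, the gas phase, with a barrier measured from the complex of the two partners. For the bonds, by bond order is meant the Wiberg bond order in the IAO basis.

Now the stretch in which the bonds change. The pairs to watch are C8 with C6 and C1 with C2. 25% into the stretch of the path in which the bonds change, the electronic energy at B3LYP-D3(BJ)/def2-SVP in the gas phase stands at 5.7 kcal/mol above the complex of the two partners; C8-C6 is 2.38 Å long (bond order 0.21), C1-C2 is 2.70 Å long (0.14).

Where on that stretch does the transition state lie? The transition state lies at 26% of the stretch of the path in which the bonds change.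

And how far have the bond changes come at that transition state? Judged by how far the bond changes have come at the transition state, 17% on average (under 40% early, over 60% late), the transition state is early; the per cent of the stretch says where it lies on the way, which is another measure.

How high is the barrier? The calculation gives a barrier that comes to 5.7 kcal/mol above the complex of the two partners, in electronic energy at B3LYP-D3(BJ)/def2-SVP in the gas phase. Next to it stands a barrier that comes to 8.1 kcal/mol above the complex of the two partners, in electronic energy at ωB97M-V/def2-TZVP//B3LYP-D3(BJ)/def2-SVP in the gas phase.

The path has a single stage.

Back to the pairs C8 with C6 and C1 with C2, now at the close of the stretch. 99% into the stretch of the path in which the bonds change, the electronic energy at B3LYP-D3(BJ)/def2-SVP in the gas phase stands at 68.4 kcal/mol below the complex of the two partners; C8-C6 is 1.60 Å long (bond order 1.02), C1-C2 is 1.61 Å long (0.95).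

The path goes on beyond the point at 99% of that stretch: the energy there is still 25.2 kcal/mol above the minimum at the product end of the path. The computed step has a reaction energy of -93.6 kcal/mol between the minima at the two ends of the path, in electronic energy at B3LYP-D3(BJ)/def2-SVP in the gas phase.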